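`C[C:5]#[N+:8][O-:4].c1coc([C:7]#[N:3])n1>>C[c:5]1[n:8][o:4][c:7](-c2ncco2)[n:3]1`

`C[C:5]#[N+:8][O-:4].COC[C:7]#[N:3]>>COC[c:7]1[o:4][n:8][c:5](C)[n:3]1`

Taken from left to right as drawn, each of the two reactions is a 1,3-dipolar cycloaddition of a nitrile oxide to a cyano group.

Both reactions have one left-hand partner in common, the nitrile oxide `C[C:5]#[N+:8][O-:4]`: a methyl group on C5, a triple bond from C5 to N8, and O4 on N8, with a formal positive charge on N8 and a formal negative charge on O4. The second molecule on the left-hand side carries the cyano group, C7 triple-bonded to N3. In the oxazol-2-yl member that molecule is `[N:3]#[C:7]c1ncco1`, in the methoxymethyl member `COC[C:7]#[N:3]`. On the right-hand side of each reaction stands one neutral molecule, `C[c:5]1[n:8][o:4][c:7](-c2ncco2)[n:3]1` in the oxazol-2-yl member and `COC[c:7]1[n:3][c:5](C)[n:8][o:4]1` in the methoxymethyl member, and each holds a new five-membered ring. That ring runs C5, N8, O4, C7, N3 and back to C5. The bonds absent on the left-hand side are C5-N3 and O4-C7, in both members. The triple bonds C5-N8 and N3-C7 are gone as triple bonds, and the formal charges on N8 and O4 are gone; every atom pair bonded on the left-hand side remains bonded on the right-hand side. The one changed group stands on C7, an atom whose bonds change, on both sides of each reaction: in the oxazol-2-yl member the oxazol-2-yl group is attached to C7 through the ring carbon between its oxygen and its nitrogen, in the methoxymethyl member the attachment is through a methylene carbon bearing a methoxy group.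

Either member's reaction energy is a difference between the separate, relaxed molecules of the two sides: right-hand side less left-hand side; the same structures, optimised at B3LYP-D3(BJ)/def2-SVP, are used for both kinds of energy, and the harmonic frequencies come from that level; which member has the lower, that is the more negative, reaction energy is said only for differences above 1.0 kcal/mol; only the kind of energy changes; level and medium stay B3LYP-D3(BJ)/def2-SVP and the gas phase; the conditions behind a free energy are an ideal gas at 1 atm for each molecule, and 298.15 K; two molecules end as one in both reactions: translation and rotation are given up for vibration, a loss of entropy that the free energy counts and the electronic energy does not. In electronic energy, -57.4 kcal/mol is computed as the reaction energy of the oxazol-2-yl member, -55.6 kcal/mol as that of the methoxymethyl member; the two differ by 1.8 kcal/mol, with the oxazol-2-yl member the lower. The reaction energies in free energy are -40.9 kcal/mol (the oxazol-2-yl member) and -39.1 kcal/mol (the methoxymethyl member); the two differ by 1.8 kcal/mol, with the oxazol-2-yl member the lower. The difference, the methoxymethyl member's reaction energy less the oxazol-2-yl member's, is what a formal exchange would cost or give: the methoxymethyl member's reaction forwards together with the oxazol-2-yl member's backwards. Between electronic energy and free energy the shifts in reaction energy are +16.5 kcal/mol for the oxazol-2-yl member, +16.5 kcal/mol for the methoxymethyl member; the difference is +1.8 kcal/mol both times: unchanged to the tenth. For this class the count runs over 60 pairs, which draw on 45 reactions: a reaction energy shifts by 17.7 kcal/mol in the median, a difference by 0.5 kcal/mol (sizes only); eight in ten differences change by 1.3 kcal/mol at most; 39 pairs can be ranked in electronic energy, and in free energy the ranking is unchanged in 31, reversed in none and lost, as too close, in 8; the pairs counted for the class include this pair. If a further pair from the class is to be judged, take the difference as it stands in electronic energy and use that value in free energy: eight pairs out of ten stay within 1.3 kcal/mol; the lower member stays the lower in 31 of 39 pairs that can be ranked; a difference changes by 0.5 kcal/mol in the median, a reaction energy on its own shifts by 17.7 kcal/mol: at least twice as much; what is measured is the change of the kind of energy, not the error of the harmonic treatment. The rule holds exactly here: the difference is the same to the tenth at both settings; the ranking is the same both times: the oxazol-2-yl member lies lower in electronic energy and in free energy.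

How often such an estimate holds was counted on some computed cases of the class; for further cases it may hold less often.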